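What stays the same in both reactions is the ketone skeleton and the set of bonds that change. In `CCC[C:8]1=[C:3](C(F)(F)F)[C@H:2]2CC[C@@H:1]1[C:5]2=[O:9]`, the carbonyl carbon C5, with its oxygen O9, bridges C1 and C2. C1 and C2 are also linked through two methylene carbons on one side and through C3 and C8 on the other, with a double bond between C3 and C8. C3 carries a trifluoromethyl group. The step as drawn for the propyl member is `CCC[C:8]1=[C:3](C(F)(F)F)[C@H:2]2CC[C@@H:1]1[C:5]2=[O:9]>>CCC[C:8]1=[CH:1]CC[CH:2]=[C:3]1C(F)(F)F.[C-:5]#[O+:9]`. C2-C5 and C1-C5 break in the same step, C5 leaves with O9 as carbon monoxide, and a cyclohexadiene remains. In that ring, C2-C3 and C8-C1 rise to double bonds and C3-C8 drops to a single bond, while in the departing carbon monoxide C5-O9 rises to a triple bond.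

The one change sits on C8: the propyl group is replaced by an acetoxymethyl group, giving `CC(=O)OC[C:8]1=[C:3](C(F)(F)F)[C@H:2]2CC[C@@H:1]1[C:5]2=[O:9]`. Both groups reach C8 through a methylene carbon. Beyond that carbon the propyl group continues with two further carbons, the acetoxymethyl group with an ester oxygen. C8 loses no bond in this step, but it is bonded directly to C1, which loses its bond to C5, and it stands two bonds from C2, by way of C3. The varied group is therefore attached next to one of the atoms that lose a bond.

Several questions are open. What does this change do to the barrier? Does the bond at C1 respond differently from the bond at C2? What charge sits on C1? Where does each step end?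

For the energies, energies are given in electronic energy at ωB97M-V/def2-TZVP//B3LYP-D3(BJ)/def2-SVP in the gas phase and a barrier is counted from the reactant at its lowest located minimum, unless something else is named. In the calculation, from the propyl member to the acetoxymethyl member the barrier in electronic energy above the reactant at its lowest located minimum at ωB97M-V/def2-TZVP//B3LYP-D3(BJ)/def2-SVP in the gas phase goes down by 1.3 kcal/mol, from 38.6 kcal/mol to 37.3 kcal/mol.

The saddle points come next, and the charges are IAO charges and the bond orders are of Wiberg's kind, in the IAO basis, at B3LYP-D3(BJ)/def2-SVP. The group stands on C8, and C1 is its neighbour. The bond to ask about next is C1-C5, then its partner across the bridge, C2-C5. How do the two compare within each member? C1-C5 and C2-C5 are about equally far along at the transition state of the propyl member, and C1-C5 and C2-C5 are about equally far along at the transition state of the acetoxymethyl member. Set side by side, the two members are about the same in the share of its change in bond order that C2-C5 has made, the share of its change in bond order that C1-C5 has made, the charge on C2 and the charge on C5, all at the transition state. As for the place on the path, the transition state is central in both members.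

The atom next to the varied position remains. The optimised structures show C1 with a charge of -0.12 e at the transition state of the propyl member and C1 with a charge of -0.10 e at the transition state of the acetoxymethyl member.

Where does the step end? The reaction energy in electronic energy between the separate, relaxed molecules of the two sides at ωB97M-V/def2-TZVP//B3LYP-D3(BJ)/def2-SVP in the gas phase for the propyl member, 8.9 kcal/mol, and that for the acetoxymethyl member, 8.0 kcal/mol, are about the same. A second look at the barriers comes from the calculation that supplied the geometries: the barrier in electronic energy above the reactant at its lowest located minimum at B3LYP-D3(BJ)/def2-SVP in the gas phase for the propyl member, 35.7 kcal/mol, and that for the acetoxymethyl member, 34.8 kcal/mol, are about the same.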